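`CCC/[C:8](=[CH:9]/[CH-:2][N+:3]#[C:1]C)[CH3:7]`

What barrier does the calculation give for the step drawn here, where does that step stand among its like, and what allowance does this leave for a next step of the class? As drawn, C1 carries a methyl group, and C8 carries a propyl group beside C7, the methyl carbon that bears H7: `CCC/[C:8](=[CH:9]/[CH-:2][N+:3]#[C:1]C)[CH3:7]>>CCC[C:8](/[CH:9]=[CH:2]\[N:3]=[CH:1]\C)=[CH2:7]`. The step drawn here, read from left to right, is a [1,6] shift of hydrogen from a methyl group, cis to the dipole on the far carbon of the vinyl group, to the nitrile carbon of a C-vinyl nitrile ylide, giving a 2-azatriene. In the reactant `C[C:1]#[N+:3][CH-:2]/[CH:9]=[C:8](\[CH3:7])CCC`, C1 is joined by a triple bond to N3, which has the positive formal charge. N3 is bonded to C2, a CH carbon with the negative formal charge. C2 is bonded to C9, and C9 is double-bonded to C8. The chain C1, N3, C2, C9, C8, C7 has the two reacting carbons at its ends. The H7-C7 bond breaks and the H7-C1 bond forms. In the product `[CH2:7]=[C:8](/[CH:9]=[CH:2]\[N:3]=[CH:1]\C)CCC`, C1 bears the former H7 and its methyl group and is double-bonded to N3, and both formal charges are gone. C7-C8 rises to a double bond, which makes C7 a methylene end. C9-C2 rises to a double bond, and C8-C9 drops to a single bond. Counted from the reactant at its lowest located minimum: electronic energies, gas phase, geometries from B3LYP-D3(BJ)/def2-SVP throughout. The barrier of this step: 16.2 kcal/mol at B3LYP/def2-SVP; 12.8 kcal/mol at B3LYP-D3(BJ)/def2-SVP; the move, -3.4 kcal/mol. In its class 166 steps are computed alike, median move -1.9 kcal/mol; eight of ten moves range from -3.2 kcal/mol to -0.7 kcal/mol: this step lies under the lower end of that span. Take the barrier at B3LYP/def2-SVP of a next step computed alike and add the median of its class; the barrier at B3LYP-D3(BJ)/def2-SVP should lie within 1.3 kcal/mol of that: eight of ten or more of the steps counted came within the allowance. By themselves this step's two barriers differ by 3.4 kcal/mol; once the median is added the distance is 1.5 kcal/mol (the sum: 14.3 kcal/mol): outside the allowance. This step is not among the 166 steps counted.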